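`Fc1c(F)c(F)c(N=[C:9]=[N:7]c2c(F)c(F)c(F)c(F)c2F)c(F)c1F.[O:5]=[CH:4][OH:6]`

What, exactly, sits on the atoms that react? C9 is the central carbon between two nitrogens, N7 and a second one, and each nitrogen carries a benzene ring with five fluorines on it. In the other molecule, C4 carries a hydrogen, O5 through a double bond and O6 through a single bond, and O6 carries H6. The step as drawn runs `Fc1c(F)c(F)c(N=[C:9]=[N:7]c2c(F)c(F)c(F)c(F)c2F)c(F)c1F.[O:5]=[CH:4][OH:6]>>Fc1c(F)c(F)c(/N=[C:9](/[NH:7]c2c(F)c(F)c(F)c(F)c2F)[O:5][CH:4]=[O:6])c(F)c1F`. As drawn, from left to right, this step is an addition of a carboxylic acid to a carbodiimide over a ring of six, giving the O-acylisourea.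

What has to change? The N7-H6 bond forms, the C9-O5 bond forms and the O6-H6 bond breaks. In the drawn product, N7-C9 drops to a single bond, O5-C4 drops to a single bond and C4-O6 rises to a double bond.

Where do the geometries come from? The saddle point and the minima on both sides were optimised at B3LYP-D3(BJ)/def2-SVP, and every other level named below is a single point on those geometries. Two questions stay open: how high is the barrier at each level, and how large is each shift between levels?

Energies are given in electronic energy at B3LYP-D3(BJ)/def2-SVP in the gas phase and a barrier is counted from the separated molecules, unless something else is named. What does the geometry's own level say? The calculation arrives at a barrier that comes to 5.5 kcal/mol in electronic energy above the separated molecules at B3LYP-D3(BJ)/def2-SVP in the gas phase. The two sides of the step stand apart by a reaction energy that comes to -18.4 kcal/mol in electronic energy between the separate, relaxed molecules of the two sides at B3LYP-D3(BJ)/def2-SVP in the gas phase.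

What is left once the dispersion term is taken away? This single point carries a barrier that comes to 10.9 kcal/mol in electronic energy above the separated molecules at B3LYP/def2-SVP//B3LYP-D3(BJ)/def2-SVP in the gas phase. For the two sides, it has a reaction energy that comes to -12.8 kcal/mol in electronic energy between the separate, relaxed molecules of the two sides at B3LYP/def2-SVP//B3LYP-D3(BJ)/def2-SVP in the gas phase. At B3LYP-D3(BJ)/def2-SVP, in electronic energy, the D3(BJ) dispersion term lowers the barrier, counted from the separated molecules, by 5.4 kcal/mol.

A sceptic asks next about the basis set. With the other basis set, the computed step has a barrier that comes to 12.0 kcal/mol in electronic energy above the separated molecules at B3LYP/6-31G(d)//B3LYP-D3(BJ)/def2-SVP in the gas phase. Its two sides are separated by a reaction energy that comes to -13.2 kcal/mol in electronic energy between the separate, relaxed molecules of the two sides at B3LYP/6-31G(d)//B3LYP-D3(BJ)/def2-SVP in the gas phase. In electronic energy in the gas phase, the change from B3LYP-D3(BJ)/def2-SVP to B3LYP/6-31G(d)//B3LYP-D3(BJ)/def2-SVP raises the barrier, counted from the separated molecules, by 6.5 kcal/mol.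

What remains to be tested is a different functional with a different basis set. This last single point yields a barrier that comes to 12.3 kcal/mol in electronic energy above the separated molecules at ωB97X-D/6-311+G(d,p)//B3LYP-D3(BJ)/def2-SVP in the gas phase. Between the two sides stands a reaction energy that comes to -16.3 kcal/mol in electronic energy between the separate, relaxed molecules of the two sides at ωB97X-D/6-311+G(d,p)//B3LYP-D3(BJ)/def2-SVP in the gas phase. In electronic energy in the gas phase, the change from B3LYP-D3(BJ)/def2-SVP to ωB97X-D/6-311+G(d,p)//B3LYP-D3(BJ)/def2-SVP raises the barrier, counted from the separated molecules, by 6.8 kcal/mol.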